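The first reactant, `C[C-:9]=[N+:6]=[C:8](C)C`, is drawn as a chain of three cumulated atoms: C9, which bears one methyl group and a formal negative charge, N6, which bears a formal positive charge, and C8, which bears two methyl groups. The second reactant, `[H]/N=[CH:1]/C`, is an imine whose carbon C1 bears a methyl group and the hydrogen H1, while its nitrogen bears a hydrogen of its own. In the product `[H]/N=[C:1](/C)[C:8](C)(C)/[N:6]=[CH:9]/C` the atom C1 is joined to C8 and has kept its double bond to nitrogen, and the former H1 stands on C9. Two bonds form: C8-C1 forms between the carbon atoms of the two molecules, and C9-H1 forms at the other end of the chain. One bond, C1-H1, breaks. The bond C8-N6, drawn double in the reactant, drops to a single bond in the product, and C8 ends up with four single bonds to its neighbours.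

All geometries come from one optimisation, and every other level enters as a single point on them. For the energies, the level is B3LYP-D3(BJ)/def2-SVP in the gas phase and the energies are given in electronic energy, unless something else is named; a barrier is counted from the separated molecules. How high is the saddle point above the two reactants? The optimised structures give a barrier of 18.6 kcal/mol in electronic energy above the separated molecules at B3LYP-D3(BJ)/def2-SVP in the gas phase. What does each of the other levels make of the same step? Taking these levels one after another, keeping the structures of the saddle point and of the minima on both sides as B3LYP-D3(BJ)/def2-SVP gave them, the barrier in electronic energy above the separated molecules in the gas phase is 18.6 kcal/mol at B3LYP-D3(BJ)/def2-SVP, 26.8 kcal/mol at B3LYP/def2-SVP, 23.4 kcal/mol at M06-2X/def2-TZVP and 22.7 kcal/mol at ωB97M-V/def2-TZVP. Each difference is counted against the level of the geometries. With the dispersion term left out of the level's name, going from B3LYP-D3(BJ)/def2-SVP to B3LYP/def2-SVP//B3LYP-D3(BJ)/def2-SVP, in electronic energy in the gas phase, raises the barrier, counted from the separated molecules, by 8.2 kcal/mol. For the next level in the series, going from B3LYP-D3(BJ)/def2-SVP to M06-2X/def2-TZVP//B3LYP-D3(BJ)/def2-SVP, in electronic energy in the gas phase, raises the barrier, counted from the separated molecules, by 4.8 kcal/mol. For the remaining level, going from B3LYP-D3(BJ)/def2-SVP to ωB97M-V/def2-TZVP//B3LYP-D3(BJ)/def2-SVP, in electronic energy in the gas phase, raises the barrier, counted from the separated molecules, by 4.1 kcal/mol.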